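Notes to self, boron on a ketone. The forecaster saw the structures and the bonds that change, and it saw no number from the calculation. So everything in its forecast comes from the drawing, and the drawing is where I should begin too.

The step as drawn: `Fc1c(F)c(F)c([C:8](=[O:7])[CH2:1][B:3]2OCCCO2)c(F)c1F>>Fc1c(F)c(F)c([C:8]([O:7][B:3]2OCCCO2)=[CH2:1])c(F)c1F`.

The step drawn here, read from left to right, is a 1,3-shift of boron from carbon to oxygen in an alpha-boryl ketone.

Reading the left side: C1 is a methylene carbon that joins B3 to the carbonyl carbon C8, and O7 is the carbonyl oxygen on C8. C8 also carries a pentafluorophenyl group. The boron ester ring in the drawn reactant has six atoms: boron, two oxygens and three carbons. That ring comes through the step unchanged in the drawing. Reading across the arrow: B3-O7 forms and B3-C1 breaks, while C1-C8 rises to a double bond and C8-O7 drops to a single bond.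

Now the reasoning from the structures alone. The forecaster pictured a transition state with boron bridging C1 and O7. It reasoned that the two ring oxygens would feed lone pairs into the empty orbital on boron. That should make boron a weaker acceptor. The barrier should go up as a result, because O7 would have to coordinate to a less electrophilic centre. The forecaster expected the pentafluorophenyl group to pull electron density out of the carbonyl. That pull should help loosen B3-C1 by stabilising negative charge over C1, C8 and O7. The same pull should also make O7 a weaker donor. The forecaster judged that these two effects would largely offset, and it inferred its barrier from that balance.

For the geometry, the forecaster reasoned that a boron-oxygen bond in place of a boron-carbon bond should make the product the more stable side. It expected B3-C1 to be stretched past its normal value at the transition state. It expected B3-O7 to be already well on its way, since coordination of oxygen to boron should be the driving interaction. The forecaster concluded that the motion would be concerted and that the transition state would be central.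

Now the calculation, beginning with the geometry. The transition state comes with a single imaginary frequency of 433i cm-1. Of the stretching of the two forming and breaking bonds in the imaginary mode, B3-C1 makes up 73%.

What about the bond that breaks? The path starts from a B3-C1 distance of 1.59 Å at the reactant end of the path and reaches a B3-C1 distance of 1.82 Å at the transition state. The forecast of 2.05 Å for B3-C1 turned out 0.23 Å too long.

The bond that forms ends at a B3-O7 distance of 1.37 Å at the product end of the path, and on the way there it passes through a B3-O7 distance of 1.59 Å at the transition state. The forecast of 1.75 Å for B3-O7 turned out 0.16 Å too long.

How high is the climb? Energies are given in free energy (harmonic, 1 M) at ωB97M-V/def2-TZVP//B3LYP-D3(BJ)/def2-SVP in the gas phase and a barrier is counted from the minimum at the reactant end of the path, unless something else is named. The calculation gives a 30.2 kcal/mol barrier at ωB97M-V/def2-TZVP//B3LYP-D3(BJ)/def2-SVP in the gas phase, in free energy (harmonic, 1 M), above the minimum at the reactant end of the path. The blind forecast of 24.0 kcal/mol for the barrier in free energy (harmonic, 1 M) above the minimum at the reactant end of the path at ωB97M-V/def2-TZVP//B3LYP-D3(BJ)/def2-SVP in the gas phase turned out 6.2 kcal/mol too low. The whole step comes with a -8.3 kcal/mol reaction energy at ωB97M-V/def2-TZVP//B3LYP-D3(BJ)/def2-SVP in the gas phase, in free energy (harmonic, 1 M), between the minima at the two ends of the path.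

Next, the electrons at the top of the climb. Charges are IAO charges and bond orders are Wiberg bond orders in the IAO basis, at B3LYP-D3(BJ)/def2-SVP. Three atoms to check. The boron goes from a charge of 0.49 e on B3 at the reactant end of the path to a charge of 0.53 e on B3 at the transition state. The methylene carbon goes from a charge of -0.45 e on C1 at the reactant end of the path to a charge of -0.47 e on C1 at the transition state. The carbonyl oxygen goes from a charge of -0.38 e on O7 at the reactant end of the path to a charge of -0.33 e on O7 at the transition state.

The two bonds to boron come out with a B3-O7 bond order of 0.63 and a B3-C1 bond order of 0.58. Between C1, C8 and O7 the optimised structure has a C1-C8 bond order of 1.23 and a C8-O7 bond order of 1.40.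

How far along is each bond? B3-O7 has made 60% of its change in bond order, and B3-C1 has made 36% of its change in bond order. At the transition state, B3-O7 is further along than B3-C1, with a synchronicity of 0.76 at the transition state. On average the two forming and breaking bonds stand at 48% of their change in bond order at the transition state. The blind forecast that the transition state would be central holds: this is a central transition state.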